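`CS[c:5]1o[cH:2][cH:8][cH:3]1.NC(=O)[CH:1]=[CH2:9]`

Notes to self on this cycloaddition. Bonds to make: C5-C9 forms and C2-C1 forms. On the drawn structures C5-C3 drops to a single bond, C8-C2 drops to a single bond, C9-C1 drops to a single bond, and C3-C8 rises to a double bond. The whole thing reads `CS[c:5]1o[cH:2][cH:8][cH:3]1.NC(=O)[CH:1]=[CH2:9]>>CS[C@:5]12O[C@H:2]([CH:8]=[CH:3]1)[C@@H:1](C(N)=O)[CH2:9]2`.

The players: the furan `CS[c:5]1o[cH:2][cH:8][cH:3]1` carries a methylthio group on C5, one of the two ring carbons next to the oxygen; C2 is the other. The alkene `NC(=O)[CH:1]=[CH2:9]` has the amide group on C1, and C9 is its methylene end. That means the carbon bearing sulfur bonds to the methylene end, while C2 bonds to the carbon bearing the amide. The product `CS[C@@:5]12[CH:3]=[CH:8][C@@H:2](O1)[C@@H:1](C(N)=O)[CH2:9]2` is bicyclic, with the oxygen bridging C5 and C2. At the saddle point the reacting atoms form a ring of six atoms; the arrangement is exo, with the amide carbonyl s-cis to the C9-C1 double bond. The saddle point and the minima on both sides were optimised at B3LYP-D3(BJ)/def2-SVP in the gas phase; every other level below is a single point on those structures.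

Questions to keep open. How high is the barrier at the geometry's own level? What does each of the other levels make of the same saddle point?

Convention for everything below: energies are given in electronic energy at B3LYP-D3(BJ)/def2-SVP in the gas phase, unless something else is named, and a barrier is counted from the separated molecules. At the home level the optimised structures yield a barrier in electronic energy above the separated molecules at B3LYP-D3(BJ)/def2-SVP in the gas phase that comes to 15.2 kcal/mol. For the energy of the step the same structures yield a reaction energy of -14.6 kcal/mol in electronic energy between the separate, relaxed molecules of the two sides at B3LYP-D3(BJ)/def2-SVP in the gas phase.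

Next, the same name without the dispersion term. The single points come out with a barrier in electronic energy above the separated molecules at B3LYP/def2-SVP//B3LYP-D3(BJ)/def2-SVP in the gas phase that comes to 25.2 kcal/mol. In electronic energy in the gas phase, the change from B3LYP-D3(BJ)/def2-SVP to B3LYP/def2-SVP//B3LYP-D3(BJ)/def2-SVP raises the barrier, counted from the separated molecules, by 10.0 kcal/mol. With the other basis set there is a barrier in electronic energy above the separated molecules at B3LYP/6-31G(d)//B3LYP-D3(BJ)/def2-SVP in the gas phase that comes to 25.1 kcal/mol. In electronic energy in the gas phase, the change from B3LYP-D3(BJ)/def2-SVP to B3LYP/6-31G(d)//B3LYP-D3(BJ)/def2-SVP raises the barrier, counted from the separated molecules, by 9.9 kcal/mol.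

Then the next one by name. In electronic energy in the gas phase, the change from B3LYP-D3(BJ)/def2-SVP to PBE0-D3(BJ)/def2-SVP//B3LYP-D3(BJ)/def2-SVP lowers the barrier, counted from the separated molecules, by 4.1 kcal/mol.

The remaining level yields a barrier in electronic energy above the separated molecules at M06-2X/6-311+G(d,p)//B3LYP-D3(BJ)/def2-SVP in the gas phase that comes to 16.4 kcal/mol. In electronic energy in the gas phase, the change from B3LYP-D3(BJ)/def2-SVP to M06-2X/6-311+G(d,p)//B3LYP-D3(BJ)/def2-SVP raises the barrier, counted from the separated molecules, by 1.2 kcal/mol.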